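What changes in this step, and what barrier do I allow for on a step like it?

Let us begin with the groups at the reacting atoms in `CC[C:3](=[O:7])[CH2:2][B:4](OC)OC>>CC[C:3]([O:7][B:4](OC)OC)=[CH2:2]`. As drawn, from left to right, this step is a 1,3-shift of boron from carbon to oxygen in an alpha-boryl ketone.

On the left, C3 is the carbonyl carbon of the ketone: it carries a double bond to O7, an ethyl group and the methylene carbon C2. C2 stands between C3 and boron, with two hydrogens and a single bond to each of those neighbours. B4 has three neighbours: C2 and the oxygens of two methoxy groups. Each of those oxygens is bonded to boron and to a methyl group. O7 has C3 as its one neighbour. The chain B4, C2, C3, O7 places boron and the carbonyl oxygen at its two ends, with no bond between them. Neither side carries a formal charge, neither side holds a ring as drawn, and the two structures are isomers.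

Now the bonds. Every bond that changes lies along that chain or joins its two ends. B4-O7 forms. B4-C2 breaks. C2-C3 rises to a double bond. C3-O7 drops to a single bond. The ethyl group on C3, the two hydrogens on C2 and both methoxy groups on B4 stay as drawn. In the product, C2 is a terminal methylene carbon double-bonded to C3, C3 bears the ethyl group and O7, O7 bridges C3 and boron, and B4 now carries three oxygens and no carbon.

Geometries from B3LYP-D3(BJ)/def2-SVP; on them electronic energies in the gas phase, barriers from the reactant at its lowest located minimum. 30.1 kcal/mol at B3LYP-D3(BJ)/def2-SVP, 27.7 kcal/mol at ωB97M-V/def2-TZVP: this step's barrier moves by -2.4 kcal/mol between the two. For that change the class's median is -1.9 kcal/mol over 50 steps computed alike; eight of ten lie between -2.9 kcal/mol and -0.8 kcal/mol; this step lies inside that span. Add the class's median to a barrier at B3LYP-D3(BJ)/def2-SVP: in eight of ten or more of these steps the sum lay within 1.1 kcal/mol of the barrier at ωB97M-V/def2-TZVP; on a next step of the class allow for as much. This step's own sum, 28.2 kcal/mol, misses its barrier at ωB97M-V/def2-TZVP by 0.5 kcal/mol: within the allowance; with nothing added the two barriers lie 2.4 kcal/mol apart; this step is itself among the 50 steps counted.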